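`Fc1ccccc1[C:2]#[N+:1][S-:7].CS[CH:6]=[CH2:9]>>CS[C@@H:6]1[C:2](c2ccccc2F)=[N:1][S:7][CH2:9]1`

`COC(=O)C[C:2]#[N+:1][S-:7].CS[CH:6]=[CH2:9]>>COC(=O)C[C:2]1=[N:1][S:7][CH2:9][C@@H:6]1SC`

The pair shown is made of two reactions of a single class: from left to right as drawn, a 1,3-dipolar cycloaddition of a nitrile sulfide to an alkene each time.

The 2-fluorophenyl member bears a 2-fluorophenyl group on C2, and the (methoxycarbonyl)methyl member bears a (methoxycarbonyl)methyl group there; this one group is the whole change between the two reactions. On the left-hand side of each member stand two molecules: the nitrile sulfide, an open chain of C2, N1 and S7 with a triple bond C2-N1, a positive formal charge on N1 and a negative formal charge on S7; and the alkene, whose C6 carries a methylthio group and whose C9 is a methylene end. On the right-hand side of each member stands one molecule, which contains a five-membered ring of three carbon atoms, one nitrogen and one sulfur. Its ring runs C2, N1, S7, C9, C6 and back to C2. Two bonds form: C2-C6 and S7-C9. C6-C9 drops to a single bond; C2-N1, drawn triple on the left-hand side, is drawn double on the right-hand side. The formal charges on N1 and S7 are gone. The changed group sits on C2, an atom whose bonds change, on each side of each reaction. In the 2-fluorophenyl member a ring carbon is bonded to C2, and the fluorine stands on the neighbouring ring carbon, further off. In the (methoxycarbonyl)methyl member a methylene carbon is bonded to C2, and the ester group stands on that methylene, further off.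

Lower means more negative or less positive, and a lower member is named only where the two differ by more than 1.0 kcal/mol; either member's reaction energy is a difference between the separate, relaxed molecules of the two sides: right-hand side less left-hand side; what is compared throughout is the electronic reaction energy in the gas phase; the same structures, those optimised at B3LYP-D3(BJ)/def2-SVP, are used at both levels. The reaction energies at B3LYP-D3(BJ)/def2-SVP are -44.6 kcal/mol (the 2-fluorophenyl member) and -48.6 kcal/mol (the (methoxycarbonyl)methyl member): a difference of 4.0 kcal/mol, and the (methoxycarbonyl)methyl member lies lower. For the reaction energy at ωB97M-V/def2-TZVP the calculation returns -51.3 kcal/mol for the 2-fluorophenyl member and -54.7 kcal/mol for the (methoxycarbonyl)methyl member: the (methoxycarbonyl)methyl member is lower in reaction energy by 3.4 kcal/mol. Run the (methoxycarbonyl)methyl member's reaction forwards and the 2-fluorophenyl member's backwards, on paper: the energy of that exchange is the (methoxycarbonyl)methyl member's reaction energy less the 2-fluorophenyl member's. From B3LYP-D3(BJ)/def2-SVP to ωB97M-V/def2-TZVP, -6.7 kcal/mol is the shift of the 2-fluorophenyl member's reaction energy and -6.1 kcal/mol that of the (methoxycarbonyl)methyl member's; the difference reads -4.0 kcal/mol at B3LYP-D3(BJ)/def2-SVP and -3.4 kcal/mol at ωB97M-V/def2-TZVP and so changes by 0.6 kcal/mol. For this class the count runs over 1,131 pairs, which draw on 621 reactions: this change of level shifts a reaction energy by 7.4 kcal/mol and the difference within a pair by 0.5 kcal/mol, median sizes; in eight pairs out of ten the difference changes by at most 1.1 kcal/mol; a lower member is named at B3LYP-D3(BJ)/def2-SVP in 879 pairs; at ωB97M-V/def2-TZVP that member stays lower in 798, gives way in none, and the call is too close in 81; this pair is part of that count. If a further pair from the class is to be judged, estimate the difference at ωB97M-V/def2-TZVP by the one at B3LYP-D3(BJ)/def2-SVP; eight times out of ten the two lie within 1.1 kcal/mol; of the 879 ranked pairs the ranking survives in 798; one reaction energy alone shifts by 7.4 kcal/mol in the median, at least double the 0.5 kcal/mol of a difference; what is measured is the change of level, not the error of either level. In this pair the difference changes by 0.6 kcal/mol, within the rule's 1.1 kcal/mol; the (methoxycarbonyl)methyl member stays the lower member, at B3LYP-D3(BJ)/def2-SVP and at ωB97M-V/def2-TZVP.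

How often such an estimate holds was counted on some computed cases of the class; for further cases it may hold less often.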